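Five reacting atoms form the ring at the saddle point of `[CH2:6]=[N+:1]=[N-:2].C/[CH:3]=[CH:8]/[N+](=O)[O-]>>C[C@@H:3]1[CH2:6][N:1]=[N:2][C@H:8]1[N+](=O)[O-]`. Three of them, C6, N1 and N2, make up the diazo unit of `C=[N+]=[N-]`, and the other two, C3 and C8, are the carbons of the double bond in the alkene `C/C=C/[N+](=O)[O-]`.

Which atom carries what in the two partners? C6 is the methylene end of the diazo unit, N1 is its middle nitrogen with the formal plus charge, and N2 is its terminal nitrogen with the formal minus charge. C3 bears the methyl group and one hydrogen, C8 bears the nitro group and one hydrogen, and these two groups stand trans across C3-C8 as drawn.

Which new bonds close the ring? The methylene end joins the methyl-bearing carbon: C6-C3 forms. The terminal nitrogen joins the nitro-bearing carbon: N2-C8 forms. Both new bonds belong to this one step.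

What gives way as they form? C6-N1 drops to a single bond, and C3-C8 drops to a single bond. N1-N2 is drawn as a double bond on both sides of the arrow. No bond breaks as drawn, and no atom leaves.

What does the product look like? In `C[C@@H:3]1[CH2:6][N:1]=[N:2][C@H:8]1[N+](=O)[O-]` a ring runs through C3, C6, N1, N2 and C8, with the methyl group still on C3 and the nitro group still on C8. The formal charges on N1 and N2 are gone from the drawing, and C3 and C8 are stereocentres.

How high is the barrier of this step?

No structure was relaxed in a solvent: each number there rests on single points at the gas-phase geometries and is set against the gas phase; energies are electronic, at B3LYP-D3(BJ)/def2-SVP, the barrier counted from the complex of the two partners; 0.5 kcal/mol or less counts as about the same. The calculation gives a barrier of 12.5 kcal/mol in the gas phase. In the conductor-like model acetonitrile lowers the barrier by 2.9 kcal/mol and toluene lowers it by 1.5 kcal/mol. In SMD acetonitrile lowers the barrier by 2.8 kcal/mol and toluene lowers it by 1.2 kcal/mol. The conductor-like model and SMD lie within 0.5 kcal/mol of each other in the barrier, for each solvent.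

Charges are IAO charges. The labelled atoms are C6, N1 and N2 of the diazo unit and C3 and C8 of the alkene, and at them C6-C3 and N2-C8 form while C6-N1 and C3-C8 each drop to a single bond. Signs aside, the labelled atoms bear 0.23 e less charge at the transition state than at the reactant end of the path. Take 100 steps computed alike whose labelled atoms bear over 0.10 e less charge, signs aside, at the transition state: acetonitrile in the conductor-like model lowers the barrier in 31 of them, leaves it about the same in 36 and raises it in 33; this step is among the 31 with the lower barrier; in SMD acetonitrile lowers this step's barrier.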